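Start with me at the reactant end of the path, where every bond stands as drawn on the left of this scheme: `COCC(C)(C)[CH:7]=[O+:1][BH3-:4]>>COCC(C)(C)[CH2:7][O:1][BH2:4]`. Take the left side atom by atom. C7 carries one hydrogen and is double-bonded to O1. O1 bears a formal plus charge and is also bonded to B4. B4 bears a formal minus charge and holds three hydrogens, and one of these is named H4. C7 is also bonded to a carbon with two methyl groups and a methylene group, and that methylene carries a methoxy group.

Now read the right side the same way. The former H4 stands on C7, and B4 keeps its other two hydrogens. C7 has gone from three neighbours to four, and B4 from four neighbours to three. The formal charges are gone. The chain with the methoxy group is drawn alike on both sides. You can list the changes from the drawing alone: H4-C7 forms, B4-H4 breaks, and C7-O1 drops to a single bond. B4 and C7 are both bonded to O1, so H4 passes between two neighbours of the same atom.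

As drawn, from left to right, this step is a hydride shift from boron to carbon in the Lewis adduct of a borane and a carbonyl compound.

You need two conventions for the walk along the path. Unless something else is named, an energy here is an electronic energy at B3LYP-D3(BJ)/def2-SVP in the gas phase, and a barrier is counted from the minimum at the reactant end of the path. By bond order is meant the Wiberg bond order in the IAO basis.

How high is the barrier for this shift of H4 from B4 to C7? The calculation finds a barrier of 14.9 kcal/mol in electronic energy above the minimum at the reactant end of the path at B3LYP-D3(BJ)/def2-SVP in the gas phase. Beside it stands a barrier of 13.2 kcal/mol in electronic energy above the minimum at the reactant end of the path at ωB97M-V/def2-TZVP//B3LYP-D3(BJ)/def2-SVP in the gas phase.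

Where does the transition state lie? The transition state lies at 3% of the stretch of the path in which the bonds change. How far have H4-C7 and B4-H4 changed there? The two forming and breaking bonds have made 6% of their change in bond order at the transition state, on average: by that measure (under 40% early, over 60% late) it is early; where it lies on the way, in per cent of the stretch, is another measure. Along the path the bonds change in one stage.

Keep your eyes on H4 and walk on. What are the lengths and bond orders of H4-C7 and B4-H4 further along? 24% into the stretch of the path in which the bonds change, the electronic energy at B3LYP-D3(BJ)/def2-SVP in the gas phase stands at 13.0 kcal/mol above the minimum at the reactant end of the path; H4-C7 is 1.78 Å long (bond order 0.19), B4-H4 is 1.29 Å long (0.70). And further on still? 74% into that stretch the energy stands at -10.6 kcal/mol; H4-C7 is 1.14 Å long (bond order 0.80), B4-H4 is 1.77 Å long (0.11).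

At 74% of that stretch the path is not yet at its end: the energy there lies 26.7 kcal/mol above the minimum at the product end of the path. The step has a reaction energy of -37.3 kcal/mol in electronic energy between the minima at the two ends of the path at B3LYP-D3(BJ)/def2-SVP in the gas phase.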